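`C[N:3](C[CH:4]=[O:1])[CH:7]=O`

Let us draw the ring in which the bonds change at the saddle point: four atoms, N3, C4, O1 and C7. We start from `C[N:3](C[CH:4]=[O:1])[CH:7]=O`, where N3 carries a methyl group, a formyl group through C7, and a methylene group that leads on to the aldehyde carbon C4 with its oxygen O1. The product is `C[N:3]1C[CH:4]1[O:1][CH:7]=O`. Reading one drawing against the other, N3-C4 forms, and that new bond closes a three-membered ring of nitrogen, methylene carbon and C4 in the product. C7-O1 forms as well, so the formyl group ends up on oxygen. N3-C7 breaks, which frees the nitrogen from the formyl group. C4-O1 drops to a single bond. In short, the formyl group passes from nitrogen to the aldehyde oxygen while the nitrogen takes hold of the aldehyde carbon, all in the same step.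

Now we ask what this costs. How high is the saddle point above the starting amide? Where does the product lie against it? And how much does either number move when we keep the geometries and change the level? Before we write any energy on the board we fix our convention: energies are given in electronic energy at B3LYP-D3(BJ)/def2-SVP in the gas phase, unless something else is named, and a barrier is counted from the minimum at the reactant end of the path.

For the climb at the geometry's own level we write down a barrier in electronic energy above the minimum at the reactant end of the path at B3LYP-D3(BJ)/def2-SVP in the gas phase that comes to 64.4 kcal/mol. Across the whole step, the same calculation gives a reaction energy in electronic energy between the minima at the two ends of the path at B3LYP-D3(BJ)/def2-SVP in the gas phase that comes to 30.4 kcal/mol.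

We go through the single points one level after another, beginning with the one whose name stands closest to the geometry's own. There we find a barrier in electronic energy above the minimum at the reactant end of the path at B3LYP/def2-SVP//B3LYP-D3(BJ)/def2-SVP in the gas phase that comes to 64.5 kcal/mol. Set against our starting value, in electronic energy in the gas phase, the change from B3LYP-D3(BJ)/def2-SVP to B3LYP/def2-SVP//B3LYP-D3(BJ)/def2-SVP moves the barrier, counted from the minimum at the reactant end of the path, by 0.0 kcal/mol, which counts as about the same. The step itself comes with a reaction energy in electronic energy between the minima at the two ends of the path at B3LYP/def2-SVP//B3LYP-D3(BJ)/def2-SVP in the gas phase that comes to 29.2 kcal/mol.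

Next we move on to the two levels with the other basis set. What does the first of them make of the same saddle point? We obtain a barrier in electronic energy above the minimum at the reactant end of the path at M06-2X/def2-TZVP//B3LYP-D3(BJ)/def2-SVP in the gas phase that comes to 59.9 kcal/mol. Against the geometry's own level, in electronic energy in the gas phase, the change from B3LYP-D3(BJ)/def2-SVP to M06-2X/def2-TZVP//B3LYP-D3(BJ)/def2-SVP lowers the barrier, counted from the minimum at the reactant end of the path, by 4.5 kcal/mol. For the two ends of the path, the single points yield a reaction energy in electronic energy between the minima at the two ends of the path at M06-2X/def2-TZVP//B3LYP-D3(BJ)/def2-SVP in the gas phase that comes to 23.6 kcal/mol.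

One level is left on our board. Its single points put the step at a reaction energy in electronic energy between the minima at the two ends of the path at ωB97M-V/def2-TZVP//B3LYP-D3(BJ)/def2-SVP in the gas phase that comes to 26.3 kcal/mol. For the saddle point we write a barrier in electronic energy above the minimum at the reactant end of the path at ωB97M-V/def2-TZVP//B3LYP-D3(BJ)/def2-SVP in the gas phase that comes to 60.9 kcal/mol. As for the shift, in electronic energy in the gas phase, the change from B3LYP-D3(BJ)/def2-SVP to ωB97M-V/def2-TZVP//B3LYP-D3(BJ)/def2-SVP lowers the barrier, counted from the minimum at the reactant end of the path, by 3.5 kcal/mol.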